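One group on the benzene ring is all that differs between these two carboxylates: a nitro group in one, a trimethylsiloxy group in the other, each on the ring carbon beside the fluorine. The nitro member is `O=[N+]([O-])c1c[c:9]2c(cc1F)[c:4]([C:5](=[O:8])[O-:1])[n:10][o:3]2` and the trimethylsiloxy member is `C[Si](C)(C)Oc1c[c:9]2c(cc1F)[c:4]([C:5](=[O:8])[O-:1])[n:10][o:3]2`. Everything else, the fluorine, the five-membered ring with its nitrogen and oxygen, and the carboxylate on C4, is shared. The step, written for the nitro member, is `O=[N+]([O-])c1c[c:9]2c(cc1F)[c:4]([C:5](=[O:8])[O-:1])[n:10][o:3]2>>[O:8]=[C:5]=[O:1].O=[N+]([O-])c1c[c:9]([O-:3])c([C:4]#[N:10])cc1F`. Reading the drawing, two bonds break: C5-C4 lets carbon dioxide go, and N10-O3 opens the five-membered ring. C4 and N10 end up as the cyano group, and O3 stays on C9 as the negative oxygen.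

Now the position of the group. It stands one ring carbon away from C9. It sits on no atom that changes a bond, and on no neighbour of one. Does a change at that position reach the barrier at all? And if it does, which breaking bond does it reach?

For the numbers that come, energies are given in electronic energy at ωB97M-V/def2-TZVP//B3LYP-D3(BJ)/ma-def2-SVP (with p functions on hydrogen) in a conductor-like polarizable continuum model of acetonitrile and a barrier is counted from the reactant at its lowest located minimum, unless something else is named; the geometries were optimised in that medium too. Going from the trimethylsiloxy member to the nitro member lowers the barrier in electronic energy above the reactant at its lowest located minimum at ωB97M-V/def2-TZVP//B3LYP-D3(BJ)/ma-def2-SVP (with p functions on hydrogen) in a conductor-like polarizable continuum model of acetonitrile by 1.1 kcal/mol, from 28.6 kcal/mol to 27.5 kcal/mol.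

Next, the two transition states, where bond orders are Wiberg bond orders in the IAO basis and charges are IAO charges, at B3LYP-D3(BJ)/ma-def2-SVP (with p functions on hydrogen). Start with N10-O3, the ring bond whose oxygen sits on C9. N10-O3 at the transition state of the nitro member, 2.06 Å, is shorter than that bond at the transition state of the trimethylsiloxy member, 2.12 Å. Then the bond to the carboxylate carbon and the atoms at its ends: the two members are about the same in the C5-C4 distance, the charge on C5 and the charge on C4, all at the transition state. Which of the two bonds has come further in each member? At the transition state of the nitro member, N10-O3 is further along than C5-C4, and at the transition state of the trimethylsiloxy member, C5-C4 is less advanced than N10-O3. As for the place on the path, the transition state is central in both members.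

The two ends of the opening ring bond carry charge as well. The charge on N10 at the transition state of the nitro member, -0.18 e, is more positive than that at the transition state of the trimethylsiloxy member, -0.22 e, and the charge on O3 at the transition state of the trimethylsiloxy member, -0.52 e, is more negative than that at the transition state of the nitro member, -0.49 e.

Both steps end with carbon dioxide gone and the cyano group made. The reaction energy in electronic energy between the separate, relaxed molecules of the two sides at ωB97M-V/def2-TZVP//B3LYP-D3(BJ)/ma-def2-SVP (with p functions on hydrogen) in a conductor-like polarizable continuum model of acetonitrile for the nitro member, -24.8 kcal/mol, is lower than that for the trimethylsiloxy member, -22.8 kcal/mol.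

And the N10-O3 distance at the transition state, does it go along with the barrier in this pair?

In this pair the lower barrier in electronic energy above the reactant at its lowest located minimum at ωB97M-V/def2-TZVP//B3LYP-D3(BJ)/ma-def2-SVP (with p functions on hydrogen) in a conductor-like polarizable continuum model of acetonitrile goes with the shorter N10-O3 distance at the transition state.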